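`COC(=O)[C:1](C)=[N+:6]=[N-:8].COC[N:9]=[CH2:4]`

Start with a ring of five atoms: C1, N6, N8, N9 and C4, the reacting atoms at the saddle point of this step. You can find all five in the reaction as drawn: `COC(=O)[C:1](C)=[N+:6]=[N-:8].COC[N:9]=[CH2:4]>>COC[N:9]1[N:8]=[N:6][C@:1](C)(C(=O)OC)[CH2:4]1`. As drawn, from left to right, this step is a 1,3-dipolar cycloaddition of a diazo compound to an imine.

What do you have on the left? The diazo compound `COC(=O)[C:1](C)=[N+:6]=[N-:8]` has its reacting chain at C1: C1 is double-bonded to N6, N6 is double-bonded to N8, and the drawing puts a formal plus charge on N6 and a formal minus charge on N8. What else sits on C1? A methyl group and an ester group, the ester attached through its carbonyl carbon. The second molecule is the imine `[CH2:4]=[N:9]COC`. Its C4 is a methylene end, with two hydrogens and a double bond to N9. N9 bears a methoxymethyl group, attached through that group's methylene carbon.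

Which bonds must change? Two bonds form: C1-C4 joins the carbon of the diazo compound to the carbon of the imine, and N8-N9 joins the terminal nitrogen of the diazo group to the imine nitrogen. C1-N6 drops to a single bond. C4-N9 drops to a single bond. Between N6 and N8 the drawing shows a double bond on both sides of the arrow.

And what is new in the product, `COC[N:9]1[CH2:4][C@@:1](C)(C(=O)OC)[N:6]=[N:8]1`? It holds a ring of five atoms, and the drawing carries no formal charges. C1 now bears four different groups: the methyl group, the ester group, N6 and C4, and its configuration is drawn as one defined arrangement. C4 is a ring methylene between C1 and N9, and N9 keeps the methoxymethyl group, with N8 and C4 as its ring neighbours.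

Counted from the separated molecules; in this class two molecules meet at the saddle point; all at B3LYP-D3(BJ)/def2-SVP, geometries and harmonic frequencies too, as ideal gases at 298.15 K and 1 atm each. Added here are the changes in zero-point energy and thermal enthalpy and the entropy term, which is minus the temperature times the change in entropy. A correction of +14.3 kcal/mol leads from 16.4 kcal/mol in electronic energy to 30.7 kcal/mol in free energy. By itself the entropy term is +13.8 kcal/mol: two molecules that moved freely are one unit at the saddle point, and that motion is now vibration. In the 54 reactions counted for this class the median correction is +14.7 kcal/mol, four in five from +13.8 kcal/mol to +15.8 kcal/mol; here it lies inside that range. A margin of 1.1 kcal/mol around the electronic barrier plus 14.7 kcal/mol took in at least four in five of these reactions: keep it for a further reaction. 16.4 kcal/mol plus 14.7 kcal/mol makes 31.1 kcal/mol; computed: 30.7 kcal/mol; the gap, 0.4 kcal/mol, lies inside the margin.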